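`N#CC[CH2:4][C:8](=O)[N:7]=[N+:1]=[N-:6]`

C4-N7 has to form, while C4-C8 and N7-N1 have to break. Let us put the labels on the board: `N#CC[CH2:4][C:8](=O)[N:7]=[N+:1]=[N-:6]>>N#CC[CH2:4][N:7]=[C:8]=O.[N:1]#[N:6]`. C4 is the methylene carbon attached to the carbonyl carbon C8, and N7 is the azide nitrogen attached to C8. C4 therefore moves from C8 to N7 in the same step. C8-N7 rises to a double bond, N1-N6 rises to a triple bond, and N1 and N6 leave as a molecule of nitrogen. The step drawn here, read from left to right, is a Curtius rearrangement.

We have three open questions. How high is the saddle point between these two sides? How far does that number differ from one level of theory to another? And what does each level give for the reaction energy? The saddle point and the minima on both sides are optimised at B3LYP-D3(BJ)/def2-SVP in the gas phase, and every other level here is a single point on those structures.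

What follows is electronic energy at B3LYP-D3(BJ)/def2-SVP in the gas phase wherever nothing else is named, with each barrier counted from the reactant at its lowest located minimum. We start with the calculation at the level of the structures, which finds a barrier of 37.0 kcal/mol in electronic energy above the reactant at its lowest located minimum at B3LYP-D3(BJ)/def2-SVP in the gas phase. Beside that barrier we write a -42.7 kcal/mol reaction energy in electronic energy between the separate, relaxed molecules of the two sides at B3LYP-D3(BJ)/def2-SVP in the gas phase.

Now we take the two levels that share a basis set, B3LYP/6-31G(d) and B3LYP-D3(BJ)/6-31G(d). On the board goes a barrier of 32.0 kcal/mol in electronic energy above the reactant at its lowest located minimum at B3LYP/6-31G(d)//B3LYP-D3(BJ)/def2-SVP in the gas phase. For the step as a whole we note a -45.5 kcal/mol reaction energy in electronic energy between the separate, relaxed molecules of the two sides at B3LYP/6-31G(d)//B3LYP-D3(BJ)/def2-SVP in the gas phase. Set against B3LYP-D3(BJ)/def2-SVP, B3LYP/6-31G(d)//B3LYP-D3(BJ)/def2-SVP lowers the barrier, counted from the reactant at its lowest located minimum, by 5.1 kcal/mol, both in electronic energy in the gas phase. Its neighbour on the board has a barrier of 32.1 kcal/mol in electronic energy above the reactant at its lowest located minimum at B3LYP-D3(BJ)/6-31G(d)//B3LYP-D3(BJ)/def2-SVP in the gas phase. The entry for the whole step is a -43.3 kcal/mol reaction energy in electronic energy between the separate, relaxed molecules of the two sides at B3LYP-D3(BJ)/6-31G(d)//B3LYP-D3(BJ)/def2-SVP in the gas phase. Set against B3LYP-D3(BJ)/def2-SVP, B3LYP-D3(BJ)/6-31G(d)//B3LYP-D3(BJ)/def2-SVP lowers the barrier, counted from the reactant at its lowest located minimum, by 4.9 kcal/mol, both in electronic energy in the gas phase.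

Three levels remain, and they share another basis set. Taking them one at a time, we write down a barrier of 32.5 kcal/mol in electronic energy above the reactant at its lowest located minimum at M06-2X/def2-TZVP//B3LYP-D3(BJ)/def2-SVP in the gas phase. Its partner in the column is a -50.8 kcal/mol reaction energy in electronic energy between the separate, relaxed molecules of the two sides at M06-2X/def2-TZVP//B3LYP-D3(BJ)/def2-SVP in the gas phase. Set against B3LYP-D3(BJ)/def2-SVP, M06-2X/def2-TZVP//B3LYP-D3(BJ)/def2-SVP lowers the barrier, counted from the reactant at its lowest located minimum, by 4.6 kcal/mol, both in electronic energy in the gas phase. The second of the three has a barrier of 36.5 kcal/mol in electronic energy above the reactant at its lowest located minimum at PBE0-D3(BJ)/def2-TZVP//B3LYP-D3(BJ)/def2-SVP in the gas phase. Alongside it we put a -41.7 kcal/mol reaction energy in electronic energy between the separate, relaxed molecules of the two sides at PBE0-D3(BJ)/def2-TZVP//B3LYP-D3(BJ)/def2-SVP in the gas phase. Set against B3LYP-D3(BJ)/def2-SVP, PBE0-D3(BJ)/def2-TZVP//B3LYP-D3(BJ)/def2-SVP moves the barrier, counted from the reactant at its lowest located minimum, by 0.5 kcal/mol, which counts as about the same, both in electronic energy in the gas phase. The third completes the board with a barrier of 28.3 kcal/mol in electronic energy above the reactant at its lowest located minimum at ωB97M-V/def2-TZVP//B3LYP-D3(BJ)/def2-SVP in the gas phase. Its entry for the whole step is a -51.1 kcal/mol reaction energy in electronic energy between the separate, relaxed molecules of the two sides at ωB97M-V/def2-TZVP//B3LYP-D3(BJ)/def2-SVP in the gas phase. Set against B3LYP-D3(BJ)/def2-SVP, ωB97M-V/def2-TZVP//B3LYP-D3(BJ)/def2-SVP lowers the barrier, counted from the reactant at its lowest located minimum, by 8.7 kcal/mol, both in electronic energy in the gas phase.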